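`C[C:5](=O)[C@@:4]1(C)[CH:9]=[CH:8][C:7](Cl)=[CH:2]1`

One bond has to be made, C5-C9, and one has to be broken, C5-C4, so let us write the whole step on the board: `C[C:5](=O)[C@@:4]1(C)[CH:9]=[CH:8][C:7](Cl)=[CH:2]1>>C[C:5](=O)[C@@H:9]1[C:4](C)=[CH:2][C:7](Cl)=[CH:8]1`. On the left, C5 is the carbonyl carbon of the acetyl group, and it is bonded to C4, a ring carbon that also carries a methyl group. On the right, C5 is bonded to C9, which carries a hydrogen, and C4 keeps the methyl group. C7 carries the chlorine on both sides, and the ring has five carbon atoms on both sides. The drawing rearranges the ring as well: C4-C2 rises to a double bond and C8-C7 rises to a double bond, while C9-C8 drops to a single bond and C7-C2 drops to a single bond.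

The step drawn here, read from left to right, is a [1,5]-sigmatropic shift of an acyl group around a cyclopentadiene ring.

We have four questions on the board. How high is the saddle point between these two structures? From which point do we count it? What happens to that number when we keep the geometries and change the method? And where does the step end?

Let us fix our conventions now: the level is ωB97M-V/def2-TZVP//B3LYP-D3(BJ)/def2-SVP in the gas phase and the energies are given in electronic energy, unless something else is named; a barrier is counted from the reactant at its lowest located minimum. Counted that way, the climb comes out as a barrier in electronic energy above the reactant at its lowest located minimum at ωB97M-V/def2-TZVP//B3LYP-D3(BJ)/def2-SVP in the gas phase that comes to 29.3 kcal/mol.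

The same saddle point has a second starting point, and from it the calculation has a barrier in electronic energy above the minimum at the reactant end of the path at ωB97M-V/def2-TZVP//B3LYP-D3(BJ)/def2-SVP in the gas phase that comes to 26.0 kcal/mol.

Now we return to the first zero and turn to the methods. With the saddle point and the minima on both sides kept as optimised at B3LYP-D3(BJ)/def2-SVP, the barrier in electronic energy above the reactant at its lowest located minimum in the gas phase comes to 26.3 kcal/mol at B3LYP-D3(BJ)/def2-SVP, 26.5 kcal/mol at B3LYP-D3(BJ)/def2-TZVP, 25.7 kcal/mol at PBE0-D3(BJ)/def2-SVP, 29.1 kcal/mol at ωB97X-D/6-311+G(d,p) and 29.3 kcal/mol at ωB97M-V/def2-TZVP.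

Next we hold each of these against the level that produced the geometries. Going from B3LYP-D3(BJ)/def2-SVP to B3LYP-D3(BJ)/def2-TZVP//B3LYP-D3(BJ)/def2-SVP, in electronic energy in the gas phase, moves the barrier, counted from the reactant at its lowest located minimum, by 0.2 kcal/mol, which counts as about the same. In the same way, going from B3LYP-D3(BJ)/def2-SVP to PBE0-D3(BJ)/def2-SVP//B3LYP-D3(BJ)/def2-SVP, in electronic energy in the gas phase, moves the barrier, counted from the reactant at its lowest located minimum, by 0.6 kcal/mol, which counts as about the same. The third comparison brings us to a clear step: going from B3LYP-D3(BJ)/def2-SVP to ωB97X-D/6-311+G(d,p)//B3LYP-D3(BJ)/def2-SVP, in electronic energy in the gas phase, raises the barrier, counted from the reactant at its lowest located minimum, by 2.8 kcal/mol.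

Our last comparison concerns the surroundings, treated in two ways for each of two solvents. For the first solvent, going from the gas phase to a conductor-like polarizable continuum model of acetonitrile at B3LYP-D3(BJ)/def2-SVP, in electronic energy, lowers the barrier, counted from the reactant at its lowest located minimum, by 1.9 kcal/mol, and going from the gas phase to the SMD (solvation model based on density) continuum model of acetonitrile at B3LYP-D3(BJ)/def2-SVP, in electronic energy, lowers the barrier, counted from the reactant at its lowest located minimum, by 2.3 kcal/mol. For the second solvent, going from the gas phase to a conductor-like polarizable continuum model of toluene at B3LYP-D3(BJ)/def2-SVP, in electronic energy, moves the barrier, counted from the reactant at its lowest located minimum, by 0.9 kcal/mol, which counts as about the same, and going from the gas phase to the SMD (solvation model based on density) continuum model of toluene at B3LYP-D3(BJ)/def2-SVP, in electronic energy, moves the barrier, counted from the reactant at its lowest located minimum, by 0.9 kcal/mol, which counts as about the same.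

So where does the step lead?

The geometry calculation gives a -3.1 kcal/mol reaction energy in electronic energy between the minima at the two ends of the path at B3LYP-D3(BJ)/def2-SVP in the gas phase.

The step ends with a -1.9 kcal/mol reaction energy in electronic energy between the minima at the two ends of the path at ωB97M-V/def2-TZVP//B3LYP-D3(BJ)/def2-SVP in the gas phase.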